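What separates the chair path from the boat path when `C=COC/C=C\C1OCCO1` rearranges?

Start with what the two paths share. Both leave from one and the same molecule, `C1COC(/[CH:7]=[CH:8]\[CH2:1][O:6][CH:3]=[CH2:5])O1`. Read along its chain: C5 is doubly bonded to C3, C3 is bonded to O6, O6 to C1 and C1 to C8, and C8 is doubly bonded to C7, which also carries the dioxolane ring. That chain holds six atoms, with C5 and C7 at its two ends, so a bond between them closes a ring of six atoms.

C5-C7 forms as the new bond, and O6-C1 breaks. C3-O6 rises to a double bond, and C5-C3 drops to a single bond. C1-C8 rises to a double bond, and C8-C7 drops to a single bond. C3 ends up as the carbon of an aldehyde, while C8 and C1 become a vinyl group on C7.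

This list of bonds is common to both paths. What differs is the name of the path: the ring of six reacting atoms is a chair on one and a boat on the other. The chair path is written `C1COC(/[CH:7]=[CH:8]\[CH2:1][O:6][CH:3]=[CH2:5])O1>>C1COC([C@H:7]([CH2:5][CH:3]=[O:6])[CH:8]=[CH2:1])O1` and leads to `C=C[C@@H](CC=O)C1OCCO1`. The boat path is written `C1COC(/[CH:7]=[CH:8]\[CH2:1][O:6][CH:3]=[CH2:5])O1>>C1COC([C@@H:7]([CH2:5][CH:3]=[O:6])[CH:8]=[CH2:1])O1` and leads to `[CH2:1]=[CH:8][C@H:7]([CH2:5][CH:3]=[O:6])C1OCCO1`, with the opposite configuration at C7.

A word on the measure used for the bonds: the charges are IAO charges and the bond orders are of Wiberg's kind, in the IAO basis, at B3LYP-D3(BJ)/def2-SVP. With that in hand, three questions are open. At each transition state, how far has O6-C1 come, and how does C5-C7 stand beside it? How high is the barrier on each path? And in what do the two transition states differ?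

Take the chair path and begin with the bond that breaks. O6-C1 stands at 51% of its change in bond order at the chair transition state. And the bond that forms? At the chair transition state, C5-C7 is less advanced than O6-C1.

Now the same two bonds on the boat path. O6-C1 stands at 58% of its change in bond order at the boat transition state. For the new bond, at the boat transition state, C5-C7 is less advanced than O6-C1. Where do the two saddle points stand along their paths? The transition state is central in both paths.

Now for the energies: what follows is electronic energy at ωB97M-V/def2-TZVP on geometries from B3LYP-D3(BJ)/def2-SVP in the gas phase wherever nothing else is named, with each barrier counted from the reactant at its lowest located minimum. How high is each barrier? Going from the chair path to the boat path raises the barrier in electronic energy above the reactant at its lowest located minimum at ωB97M-V/def2-TZVP//B3LYP-D3(BJ)/def2-SVP in the gas phase by 6.0 kcal/mol, from 32.9 kcal/mol to 38.9 kcal/mol. Between the two, the chair path is favoured over the boat path, of the paths computed.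

Next, the product side. The two products carry the same bonds and differ in the configuration at C7. For their energies, the reaction energy in electronic energy between the separate, relaxed molecules of the two sides at ωB97M-V/def2-TZVP//B3LYP-D3(BJ)/def2-SVP in the gas phase on the chair path, -21.8 kcal/mol, and that on the boat path, -21.8 kcal/mol, are about the same.

Where do the two transition states differ? Return to the bond that breaks. The share of its change in bond order that O6-C1 has made at the boat transition state, 58%, is larger than that at the chair transition state, 51%. For the forming bond and the charges on the reacting atoms, the two paths are about the same in the share of its change in bond order that C5-C7 has made, the charge on C5, the charge on O6, the charge on C1 and the charge on C7, all at the transition state.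

A last question: what do the two barriers come to with the method that supplied the geometries? The barrier in electronic energy above the reactant at its lowest located minimum at B3LYP-D3(BJ)/def2-SVP in the gas phase on the boat path, 33.4 kcal/mol, is higher than that on the chair path, 28.5 kcal/mol.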